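What happens to the ring in this step, and how does its barrier stand in two kinds of calculation?

Look first at the groups in the drawing: `O=[c:1]1[o:3][c:7](-c2ccccc2)[n:6][n:8]1-c1cccnc1>>O=[C:1]=[O:3].c1ccc([C:7]#[N+:6][N-:8]c2cccnc2)cc1`. As drawn, from left to right, this step is a loss of carbon dioxide from a 1,3,4-oxadiazol-2(3H)-one to a nitrile imine.

The reactant is a five-membered ring made of C1, O3, C7, N6 and N8. C1 is the carbonyl carbon of that ring: it carries an oxygen outside the ring and is bonded to O3 and N8. C7 carries a phenyl group and stands between O3 and N6. N8 carries a pyridine ring, attached through a ring carbon that is separated from the pyridine nitrogen by one further carbon. N6 carries no substituent; its two ring neighbours are C7 and N8.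

Now the changes. Two ring bonds break, C7-O3 and N8-C1. Each of them joins C7 or N8, the atoms with the phenyl group and the pyridine ring, to the unit of C1, O3 and the outer oxygen. Neither the phenyl group nor the pyridine ring has a bond that changes, and the two ring nitrogens stay bonded to each other. That unit leaves as carbon dioxide, `O=[C:1]=[O:3]`: C1-O3 rises to a double bond, and C1 now bears two double bonds to oxygen. The other product, `[C:7](#[N+:6][N-:8]c1cccnc1)c1ccccc1`, is an open chain of C7, N6 and N8 between the phenyl group and the pyridine ring: C7-N6 is drawn as a triple bond, N6 bears a formal positive charge, and N8 bears a formal negative charge.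

Both barriers are electronic energies in the gas phase, counted from the reactant at its lowest located minimum, on geometries from B3LYP-D3(BJ)/def2-SVP. Between B3LYP/def2-SVP and B3LYP-D3(BJ)/def2-SVP this step's barrier moves by +0.1 kcal/mol: from 52.4 kcal/mol to 52.5 kcal/mol. Eight of ten of the 54 steps of its class computed alike show a move between -0.1 kcal/mol and +0.2 kcal/mol, with a median of +0.1 kcal/mol: this step lies inside that span. Between B3LYP/def2-SVP and B3LYP-D3(BJ)/def2-SVP the class's median move is small, +0.1 kcal/mol: on a next step of this class computed alike it is the allowance that counts: 0.2 kcal/mol around the barrier at B3LYP/def2-SVP with the median added, as in eight of ten or more of these steps. For this step the sum is 52.5 kcal/mol and the barrier at B3LYP-D3(BJ)/def2-SVP 52.5 kcal/mol: 0.0 kcal/mol apart, within the allowance; without the median added the miss is 0.1 kcal/mol; this step is itself among the 54 steps counted.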